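`N#Cc1ccc([C:6](=[O:9])[SiH3:7])cc1`

The bonds to be made and broken are those among Si7, O9 and C6: `N#Cc1ccc([C:6](=[O:9])[SiH3:7])cc1>>N#Cc1ccc([C:6][O:9][SiH3:7])cc1`.

The step drawn here, read from left to right, is a 1,2-shift of silicon from carbon to oxygen in an acylsilane.

On the left of the arrow stands a neutral molecule whose carbonyl carbon is C6. This atom carries O9 through a double bond, Si7 through a single bond, and a para-cyanophenyl group through a single bond to a ring carbon. Si7 carries three hydrogens besides C6, and O9 is terminal, bonded to C6 alone. On the right stands an isomer, also neutral and with no formal charge on any atom. Here Si7 is bonded to O9, and O9 is joined to C6 through a single bond. C6 has two neighbours, O9 and the ring carbon, and it carries no hydrogen: as drawn it is a carbene carbon, with the silyloxy group on one side and the aryl group on the other.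

The account of the step can now be read from the two drawings. Si7-O9 forms, Si7-C6 breaks, and C6-O9 drops to a single bond. Those are one bond made and one bond broken, while C6 and O9 remain joined on both sides of the arrow. Si7 has four neighbours on each side, three of them its hydrogens. O9 goes from one neighbour to two, and C6 goes from three neighbours to two.

What the step bears beyond these atoms is drawn just as plainly. The aryl group on C6 is a benzene ring with a cyano group para to the carbon that bears C6, and four ring hydrogens occupy the remaining positions. The ring and the cyano group appear unchanged from left to right. The reacting atoms are thus three, Si7, C6 and O9, with an aryl group as the remaining substituent on C6 and hydrogens as the remaining substituents on Si7.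

A bond's progress is the share made of its change in Wiberg bond order from end to end of the path; the energies, electronic, in the gas phase, at B3LYP-D3(BJ)/def2-SVP, count from the minimum at the reactant end of the path. The step has a barrier of 35.8 kcal/mol and a reaction energy of +32.7 kcal/mol. The saddle point has Si7-O9 at 1.83 Å (bond order 0.45) and Si7-C6 at 2.05 Å (bond order 0.48). There the two forming and breaking bonds have come 56% of their way on the mean; in its class, 50 steps computed alike, the median is 56% and eight of ten lie between 50% and 62%: this step lies inside that span. These steps split at their median reaction energy, +32.5 kcal/mol: the less uphill half has its saddle points at a median of 51%, the other half at 58%: in this class the bonds have come less far at the saddle points of the less uphill steps; this step is of the more uphill half. Beside two other classes computed alike, from the most downhill on, each with its median reaction energy and the median of how far the bonds have come at its saddle points: a loss of carbon dioxide from a dioxazolone to an isocyanate (the Lossen type), 239 steps: -46.1 kcal/mol, 45%; a 1,3-dipolar cycloaddition of a diazo compound to an imine, 53 steps: -14.6 kcal/mol, 37%; this step's class, 50 steps: +32.5 kcal/mol, 56%. A next step of this step's class has 6 points to allow for around the class's median: eight of ten or more of its steps keep within that; less far the less uphill that next step is.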